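`[O:6]1[CH2:3][O:1][CH2:5]1`

Four atoms carry all the change here: O6, C3, O1 and C5, which at the saddle point form a ring of four reacting atoms. The starting material `[O:6]1[CH2:3][O:1][CH2:5]1` is drawn as a small cycle in which carbon and oxygen alternate, each carbon a methylene group held between both oxygens. The products are two molecules of `C=O`, written with labels as `[O:1]=[CH2:3]` and `[O:6]=[CH2:5]`.

Reading the drawings against each other gives the bookkeeping. C3-O6 breaks. C5-O1 breaks. C3-O1 rises to a double bond, and C5-O6 rises to a double bond as well. No hydrogen moves and no outside partner takes part; the cycle simply comes apart into two carbonyl pieces.

For somebody who wants to use a number from such a calculation, the practical questions come next. How high is the climb to that saddle point? How does the figure differ once the same structures are handed to other levels of theory? And what does the dispersion term contribute to it?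

A convention is needed before any energy is quoted: unless something else is named, an energy here is an electronic energy at B3LYP-D3(BJ)/def2-SVP in the gas phase, and a barrier is counted from the minimum at the reactant end of the path. The saddle point and the minima on either side of it were optimised at B3LYP-D3(BJ)/def2-SVP, and the other levels are single points on those structures.

The dispersion term comes up for inspection at the start of the comparison: at B3LYP-D3(BJ)/def2-SVP, in electronic energy, the D3(BJ) dispersion term moves the barrier, counted from the minimum at the reactant end of the path, by 0.2 kcal/mol, which counts as about the same.

Now the barriers themselves, taking the two close relatives and then the level with the other name and basis set: keeping the structures of the saddle point and of the minima on both sides as B3LYP-D3(BJ)/def2-SVP gave them, the barrier in electronic energy above the minimum at the reactant end of the path in the gas phase is 41.8 kcal/mol at B3LYP-D3(BJ)/def2-SVP, 42.0 kcal/mol at B3LYP/def2-SVP and 42.8 kcal/mol at ωB97M-V/def2-TZVP.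

What about the balance between the cycle and its two fragments? At the geometry's own level the step has a reaction energy of -4.7 kcal/mol in electronic energy between the minima at the two ends of the path at B3LYP-D3(BJ)/def2-SVP in the gas phase. With the dispersion term left out, the calculation finds a reaction energy of -5.1 kcal/mol in electronic energy between the minima at the two ends of the path at B3LYP/def2-SVP//B3LYP-D3(BJ)/def2-SVP in the gas phase. The remaining single point yields a reaction energy of -0.6 kcal/mol in electronic energy between the minima at the two ends of the path at ωB97M-V/def2-TZVP//B3LYP-D3(BJ)/def2-SVP in the gas phase.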